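What happens, atom by atom, in `C[C:4]([O:2][CH2:3][CH:6]=[CH2:5])=[S:8]>>C[C:4](=[O:2])[S:8][CH2:5][CH:6]=[CH2:3]`?

As drawn, from left to right, this step is a [3,3] rearrangement of an O-allylic thiono compound to the S-allylic thiolo compound, drawn as one step.

Start with what sits on the reacting atoms. In `[CH2:5]=[CH:6][CH2:3][O:2][C:4](C)=[S:8]`, C4 carries a methyl group, a double bond to S8 and a single bond to O2. O2 holds the allyl group through its methylene carbon C3; C3 is joined to C6, which bears one hydrogen, and C6 has a double bond to the terminal methylene carbon C5. Now the changes. O2-C3 breaks and S8-C5 forms. C4-O2 rises to a double bond and S8-C4 drops to a single bond. C3-C6 rises to a double bond, and C6-C5 drops to a single bond. That leaves `[CH2:3]=[CH:6][CH2:5][S:8][C:4](C)=[O:2]` with the allyl group on S8 through C5, and with C3 as the terminal methylene carbon. At the saddle point the reacting atoms form a ring of six atoms, a chair.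

The barriers told here are electronic energies, all at B3LYP-D3(BJ)/def2-SVP; a solvent model enters by single points alone, on the geometries optimised in the gas phase; each barrier stands above the reactant at its lowest located minimum. This step's barrier is 30.4 kcal/mol in the gas phase and 27.8 kcal/mol in a conductor-like polarizable continuum model of acetonitrile: the change of medium shifts the barrier by -2.6 kcal/mol. In the class as counted, 367 steps, the same change of medium shifts the barrier by -1.6 kcal/mol in the median, and by -2.5 kcal/mol to -0.5 kcal/mol in eight of ten; this step, itself counted, lies below that span. For a further step that belongs to this class, take 1.6 kcal/mol off its barrier in the gas phase to estimate the one in the conductor-like model of acetonitrile; the margin that goes with the estimate is 1.1 kcal/mol, the span's greatest distance from the median; the margin takes up the spread of the shift: how near a continuum model comes to a real solvent is another matter; with 1.1 kcal/mol of margin on 1.6 kcal/mol, eight cases of ten share the sign of the shift, while its size runs from -2.5 kcal/mol to -0.5 kcal/mol. Carried out on this step, the rule gives 30.4 kcal/mol less 1.6 kcal/mol, that is 28.8 kcal/mol, beside 27.8 kcal/mol computed in the conductor-like model of acetonitrile, a distance of 1.0 kcal/mol, inside the margin; had nothing been taken off, 2.6 kcal/mol would lie between the two; the margin goes by the span's longer side, so a step past the end that lies nearer the median may still be inside it.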